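`C1[N:7](C)[C@@H]([C@H](C1)CO)c1cnccc1.[Cl:5][CH2:6]C(=O)NC`

N7-C6 has to form and C6-Cl5 has to break, and we put the step on the board as drawn: `C1[N:7](C)[C@@H]([C@H](C1)CO)c1cnccc1.[Cl:5][CH2:6]C(=O)NC>>CNC(=O)[CH2:6][N@+:7]1(C)CC[C@H](CO)[C@H]1c1cccnc1.[Cl-:5]`. In kind, the step is a halide displacement at carbon by a tertiary amine.

Let us read the two partners with care. The substrate is built on a five-membered saturated ring with one nitrogen. N7 is that ring nitrogen; it carries a methyl group and two ring carbons, and it bears no hydrogen. One of its ring neighbours holds a pyridine ring, and the next carbon around holds a hydroxymethyl group. On the other partner, C6 is a methylene carbon between Cl5 and the carbonyl carbon of an amide whose nitrogen bears a methyl group. In the product N7 carries four carbons and a formal positive charge, and Cl5 stands alone as a chloride ion.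

Now we have questions for the saddle point. How long are the two bonds there? How far has each one changed? Which partner gives up charge? And what is the barrier?

We set two pictures side by side: C6-Cl5 measuring 1.79 Å at the path's reactant end, and N7-C6 measuring 1.50 Å at the product end of the path. Between them we write N7-C6 at 2.03 Å and C6-Cl5 at 2.30 Å in the transition structure.

Next comes the question of how far each bond has changed, and for that, Wiberg bond orders and charges are those of GFN2-xTB. We write up a bond order of 0.36 for N7-C6 in the transition state and a bond order of 0.50 for C6-Cl5.

What about the charge? The substrate has given up charge at the transition state, and the chloroacetamide has taken up charge at the transition state.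

That leaves the energy, and we turn to it last. A neural network potential named OrbMol v2 produced structures and energies. On the board we note the setting: gas-phase free energy (1 atm, 298 K, Grimme's treatment of low modes), with barriers counted from the isolated molecules, unless said otherwise. The computation gives a barrier of 34.0 kcal/mol. One initial conformer underlies the barrier. The potential stands in for ωB97M-V/def2-TZVPD.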